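`F[C:6]([CH2:8][O:4][CH:2]=[CH2:5])=[CH2:7]`

A single fluorine atom sits on C6, the central carbon of a three-carbon unit, and it is the one substituent other than hydrogen on any of the reacting atoms. C6 is doubly bonded to C7, a methylene end, and singly bonded to C8, a methylene group that links it to the ether oxygen O4. On the other side of O4 stands a two-carbon alkene unit: C2, which carries one hydrogen, is bonded to O4 and doubly bonded to C5, a second methylene end. The reactant is the open-chain ether `F[C:6]([CH2:8][O:4][CH:2]=[CH2:5])=[CH2:7]`. Its chain runs over six atoms, in the sequence C5, C2, O4, C8, C6, C7, with a methylene end at each terminus. The C5-C7 bond forms between these two ends, and the O4-C8 bond breaks in the same step. C2-O4 rises to a double bond, and so does C8-C6. C5-C2 drops to a single bond, and so does C6-C7. At the transition state the six atoms form a boat-shaped ring. The product is again an open chain, `F[C:6](=[CH2:8])[CH2:7][CH2:5][CH:2]=[O:4]`, and it is an aldehyde: O4 is now the carbonyl oxygen on C2, which keeps its hydrogen. C5 and C7 are methylene groups in the chain between C2 and C6. The fluorine stays on C6, and C8 is the methylene end of the product. The fluorine therefore stands on an alkene carbon in both molecules, and the product holds no ether oxygen.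

This reaction's class has a card, which rests on 54 reactions of our own computing; each is, as drawn, a Claisen-type [3,3]-sigmatropic rearrangement of an allyl vinyl or allyl aryl ether, sulfide or amine, and has a path that joins its two ends; all of them are computed here along the path that passes through a boat-shaped saddle point, and start from a 5-substituted allyl vinyl ether. A barrier counts from the minimum at the reactant end of the path; all energies are electronic, at ωB97M-V/def2-TZVP//B3LYP-D3(BJ)/def2-SVP in the gas phase. Eight of ten barriers of the card lie between 33.5 kcal/mol and 37.6 kcal/mol; the median is 35.9 kcal/mol. The card's test on itself: each member is left out in turn and given the median of the others; the mean absolute error is 1.3 kcal/mol, and 83% of the estimates lie within two kcal/mol. This reaction's own estimate, made without it, is 35.8 kcal/mol. Computed for this reaction itself, the barrier is 36.6 kcal/mol. This barrier lies inside the span in which eight of ten of the card's barriers lie. The estimate came out 0.8 kcal/mol too low, a miss about as large as the card's mean error of 1.3 kcal/mol. At the saddle point, C5-C7: between 2.31 Å and 2.43 Å in eight of ten of the card's reactions, 2.38 Å by the card's estimate, 2.39 Å in the calculation; O4-C8: between 1.87 Å and 1.97 Å in eight of ten of the card's reactions, 1.94 Å by the card's estimate, 1.93 Å in the calculation. By how far its bonds have changed, this is a central transition state.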